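`C[C:8](C)=[N:2][CH2:9][N:5](N)[CH3:1]`

A: Start with the ring of six reacting atoms at the saddle point: C8, N2, C9, N5, C1 and H1. In the reactant `C[C:8](C)=[N:2][CH2:9][N:5](N)[CH3:1]` five of them already stand in a chain, C8 to N2 to C9 to N5 to C1, and H1 hangs on C1.

B: What does H1 do?

A: It goes across to the other end of the chain. C1-H1 breaks and C8-H1 forms. In the middle of the chain C9-N5 breaks, and the molecule comes apart into two pieces, `C[CH:8](C)[N:2]=[CH2:9]` and `N[N:5]=[CH2:1]`.

B: And the bonds in between?

A: C8-N2 drops to a single bond. C9-N2 rises to a double bond, and C1-N5 rises to a double bond as well. Every atom of the chain takes part in a change.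

B: Two bonds break and one forms, with a hydrogen on the move. How high is the barrier, and how does the number depend on the level at which it is taken?

A: A convention to begin with: what follows is electronic energy at B3LYP-D3(BJ)/def2-SVP in the gas phase wherever nothing else is named, with each barrier counted from the minimum at the reactant end of the path. The saddle point and the minima on both sides were optimised at B3LYP-D3(BJ)/def2-SVP, and the other two levels are single points on those structures.

B: Then the shifts. What does B3LYP/def2-SVP do?

A: Set against B3LYP-D3(BJ)/def2-SVP, B3LYP/def2-SVP//B3LYP-D3(BJ)/def2-SVP raises the barrier, counted from the minimum at the reactant end of the path, by 1.6 kcal/mol, both in electronic energy in the gas phase.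

B: And M06-2X/def2-TZVP?

A: Set against B3LYP-D3(BJ)/def2-SVP, M06-2X/def2-TZVP//B3LYP-D3(BJ)/def2-SVP raises the barrier, counted from the minimum at the reactant end of the path, by 8.1 kcal/mol, both in electronic energy in the gas phase.

B: Now the barriers themselves, in that order of levels.

A: For this hydrogen transfer with fragmentation, keeping the structures of the saddle point and of the minima on both sides as B3LYP-D3(BJ)/def2-SVP gave them, the barrier in electronic energy above the minimum at the reactant end of the path in the gas phase is 51.4 kcal/mol at B3LYP-D3(BJ)/def2-SVP, 53.0 kcal/mol at B3LYP/def2-SVP and 59.5 kcal/mol at M06-2X/def2-TZVP.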